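Bonds to track in `c1coc([C:9]2=[CH:1][C@@H:2]3O[C@H:8]2[CH:4]=[CH:6]3)n1>>o1[cH:8][cH:4][cH:6][cH:2]1.c1coc([C:9]#[CH:1])n1`: C8-C9 and C2-C1 break, and no bond forms between atoms that were unbonded in the reactant. The step drawn here, read from left to right, is a retro-Diels-Alder loss of an alkyne from a 7-oxanorbornadiene to a furan.

Reactant first, `[CH:6]1=[CH:4][C@@H:8]2O[C@H:2]1[CH:1]=[C:9]2c1ncco1`. It is a bicycle with bridgeheads C2 and C8, each carrying one hydrogen and each drawn as a stereocentre. Three bridges join them: the oxygen atom on its own, the pair C1 and C9, and the pair C6 and C4. Both carbon bridges hold a double bond, one between C1 and C9 and one between C4 and C6. The carbons alone make a six-membered ring, C2, C1, C9, C8, C4, C6, and the oxygen bridge across it closes two five-membered rings. The one substituent sits on C9: an oxazole ring, attached through its carbon between the ring oxygen and the ring nitrogen. C1, C4 and C6 each carry one hydrogen. The two breaking bonds differ as drawn: C8-C9 ends at the substituted carbon, C2-C1 at a carbon bearing hydrogen.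

Now the order changes. C1-C9 rises to a triple bond. C8-C4 and C6-C2 each rise to a double bond, and C4-C6 drops to a single bond. The bridge oxygen keeps its bonds to C2 and C8, and no bond of the oxazole ring changes. What comes out is furan, `c1ccoc1`, a five-membered ring with two double bonds and no stereocentre, and the terminal alkyne `[CH:1]#[C:9]c1ncco1`, with the oxazole ring on C9 and hydrogen on C1.

Counted from the reactant at its lowest located minimum: electronic energies, gas phase, geometries from B3LYP-D3(BJ)/def2-SVP throughout. This step's barrier reads 35.8 kcal/mol at B3LYP-D3(BJ)/def2-SVP and 41.3 kcal/mol at ωB97M-V/def2-TZVP, a move by +5.5 kcal/mol. The class's own record, 153 steps computed alike: a median move of +5.4 kcal/mol, eight of ten from +3.9 kcal/mol to +7.1 kcal/mol: this step lies inside that span. What to allow for on a next step of this class computed alike: 1.7 kcal/mol around the barrier at B3LYP-D3(BJ)/def2-SVP with the class's median added, as in eight of ten or more of these steps. For this step the sum is 41.2 kcal/mol and the barrier at ωB97M-V/def2-TZVP 41.3 kcal/mol: 0.1 kcal/mol apart, within the allowance.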